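Start with what hangs on the reacting atoms in `c1ccc([C:6]2=[CH:8]C[CH:9]=[CH:2]2)cc1.FC[CH:4]=[O:3]>>FC[C@@H:4]1[C@@H:9]2C[C@@H:8]([C:6](c3ccccc3)=[CH:2]2)[O:3]1`. The five-membered ring has a phenyl group on C6, and C6 is bonded to C8, one of the two carbons that take a new bond. The other one, C9, is bonded to C2, and a ring methylene links C8 and C9. The aldehyde has a fluoromethyl group on its carbonyl carbon C4, with O3 at the other end of the double bond.

Two bonds form: C9-C4 and C8-O3. C2-C6 rises to a double bond. C9-C2 drops to a single bond, C6-C8 drops to a single bond and C4-O3 drops to a single bond. The reacting atoms form a ring of six atoms at the transition state, on the exo path.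

The step drawn here, read from left to right, is a hetero-Diels-Alder reaction of a diene with a heterodienophile.

The forecaster reasoned that the carbonyl pi bond of the aldehyde is strong and reluctant to add. It reasoned that the fluoromethyl group pulls electron density from C4 and helps the forming C9-C4 bond. The forecaster expected the phenyl group on C6 to raise the filled orbital of the diene a little. The forecaster reasoned that the ring locks the diene in its reactive form, so little should be lost in organising the transition state. The barrier should then be ordinary for an uncatalysed thermal reaction of this sort, somewhat lowered by the aldehyde. The forecaster reasoned that two new sigma bonds replace one carbon-carbon pi bond and one carbon-oxygen pi bond. It expected the carbonyl pi bond to be costly to give up. The product should lie below the reactants, by less than in a carbon-only cycloaddition.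

For the energies from here on, the level is ωB97M-V/def2-TZVP//B3LYP-D3(BJ)/def2-SVP in the gas phase, the energies are given in electronic energy and a barrier is counted from the separated molecules, unless something else is named. The calculation finds a 17.5 kcal/mol barrier in electronic energy above the separated molecules at ωB97M-V/def2-TZVP//B3LYP-D3(BJ)/def2-SVP in the gas phase. On the height of this climb, the blind forecast of 24.0 kcal/mol for the barrier in electronic energy above the separated molecules at ωB97M-V/def2-TZVP//B3LYP-D3(BJ)/def2-SVP in the gas phase came out 6.5 kcal/mol too high.

Now the other kinds of energy for the same saddle point. Adding the zero-point term brings a 20.1 kcal/mol barrier in electronic energy with zero-point energy above the separated molecules at ωB97M-V/def2-TZVP//B3LYP-D3(BJ)/def2-SVP in the gas phase. Enthalpy comes out as a 19.1 kcal/mol barrier in enthalpy above the separated molecules at ωB97M-V/def2-TZVP//B3LYP-D3(BJ)/def2-SVP in the gas phase. The free energy of activation is the difference in free energy between the saddle point and the starting molecules. The harmonic treatment yields a 33.5 kcal/mol barrier in free energy (harmonic, 1 atm) above the separated molecules at ωB97M-V/def2-TZVP//B3LYP-D3(BJ)/def2-SVP in the gas phase. Treating the low modes separately brings a 33.9 kcal/mol barrier in free energy (low modes after Grimme, 1 atm) above the separated molecules at ωB97M-V/def2-TZVP//B3LYP-D3(BJ)/def2-SVP in the gas phase. The other standard state comes with a 31.6 kcal/mol barrier in free energy (harmonic, 1 M) above the separated molecules at ωB97M-V/def2-TZVP//B3LYP-D3(BJ)/def2-SVP in the gas phase. Both changes applied at once bring a 32.0 kcal/mol barrier in free energy (low modes after Grimme, 1 M) above the separated molecules at ωB97M-V/def2-TZVP//B3LYP-D3(BJ)/def2-SVP in the gas phase.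

Next, keep the geometries and change the level. Side by side, the barrier in electronic energy above the separated molecules in the gas phase, always with the saddle point and the minima on both sides as optimised at B3LYP-D3(BJ)/def2-SVP, comes to 13.4 kcal/mol at B3LYP-D3(BJ)/def2-SVP, 16.8 kcal/mol at M06-2X/6-311+G(d,p), 14.2 kcal/mol at M06-2X/6-31G(d), 10.6 kcal/mol at PBE0-D3(BJ)/def2-SVP and 17.5 kcal/mol at ωB97M-V/def2-TZVP. In the first comparison, set against B3LYP-D3(BJ)/def2-SVP, M06-2X/6-311+G(d,p)//B3LYP-D3(BJ)/def2-SVP raises the barrier, counted from the separated molecules, by 3.4 kcal/mol; both barriers are in electronic energy in the gas phase. In the second, set against B3LYP-D3(BJ)/def2-SVP, M06-2X/6-31G(d)//B3LYP-D3(BJ)/def2-SVP moves the barrier, counted from the separated molecules, by 0.8 kcal/mol: the two values count as about the same; both barriers are in electronic energy in the gas phase. In the third, set against B3LYP-D3(BJ)/def2-SVP, PBE0-D3(BJ)/def2-SVP//B3LYP-D3(BJ)/def2-SVP lowers the barrier, counted from the separated molecules, by 2.8 kcal/mol; both barriers are in electronic energy in the gas phase.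

That leaves where the step leads. The step ends with a reaction energy of -15.7 kcal/mol in electronic energy between the separate, relaxed molecules of the two sides at ωB97M-V/def2-TZVP//B3LYP-D3(BJ)/def2-SVP in the gas phase. The blind forecast of -14.0 kcal/mol for the reaction energy in electronic energy between the separate, relaxed molecules of the two sides at ωB97M-V/def2-TZVP//B3LYP-D3(BJ)/def2-SVP in the gas phase came out 1.7 kcal/mol too high, which counts as a hit. The path closes with a reaction energy of -9.4 kcal/mol in electronic energy between the minima at the two ends of the path at ωB97M-V/def2-TZVP//B3LYP-D3(BJ)/def2-SVP in the gas phase. The geometry's own level brings a reaction energy of -5.4 kcal/mol in electronic energy between the minima at the two ends of the path at B3LYP-D3(BJ)/def2-SVP in the gas phase.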